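`[Pd+:2](<-[P:4](C(C)C)(C(C)C)C(C)C)([c:1]1c(C)n(nc1C)C(=O)c1ccc(cc1)NC(NCCC)=O)<-[OH:6][B-:3](O)(O)[c:5]1sccc1`

A: Next to Pd2 sit the pyrazole carbon C1, a phosphine and the hydroxyl oxygen O6, which also belongs to boron: `[Pd+:2](<-[P:4](C(C)C)(C(C)C)C(C)C)([c:1]1c(C)n(nc1C)C(=O)c1ccc(cc1)NC(NCCC)=O)<-[OH:6][B-:3](O)(O)[c:5]1sccc1>>[Pd:2]([c:1]1c(C)n(nc1C)C(c1ccc(cc1)NC(NCCC)=O)=O)([c:5]1cccs1)(<-[P:4](C(C)C)(C(C)C)C(C)C)<-[OH:6][B:3](O)O`.
B: Which phosphine is it?
A: The phosphine is triisopropylphosphine, bound through P4. The pyrazole carries methyl groups on both sides of C1, and one ring nitrogen bears a benzoyl group with a propyl urea at its far end.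
B: What sits on B3?
A: Hydroxyl groups, O6 among them, and the thienyl carbon C5, joined next to the ring sulfur. The thienyl ring is the group that moves. In the drawing, Pd2 starts with a positive charge and B3 with a negative one, and both end neutral.
B: What do we call this step?
A: As drawn, the step is a transmetalation from a bound boronate.
B: Where do the numbers come from?
A: The source of both energies and geometries is a neural network potential named OrbMol v2.
B: Where is the thienyl group before it moves?
A: At the start C5 is bound to B3 and already reaches the fourth site on Pd2.
B: Which bonds change?
A: Pd2-C5 forms and C5-B3 breaks.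
B: How far along is C5 on the metal side?
A: At the top of the barrier Pd2-C5 comes to 2.11 Å; it is 2.34 Å in the starting form and 2.04 Å in the final form.
B: And on the boron side?
A: C5-B3 is 1.65 Å in the starting form and 2.06 Å at the top of the barrier.
B: What happens to the shape at boron?
A: The sum of the three oxygen-boron-oxygen angles at B3 is 330° in the starting form, 346° at the top of the barrier and 360° in the final form.
B: Does C1 stay in place?
A: Pd2-C1 keeps the value 1.97 Å from start to end.
B: And O6?
A: Pd2-O6 moves from 2.14 Å in the starting form to 2.18 Å at the top of the barrier.
B: How are the atoms on the metal arranged at the saddle?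
A: At the top of the barrier the four atoms on Pd2 pair off, C5 across from P4 and O6 across from C1. At the top of the barrier the angle C1-Pd2-O6 comes to 166°; it is 168° in the starting form and 173° in the final form.
B: What stands behind the source you named?
A: The potential was trained to match ωB97M-V with def2-TZVPD.
B: In what terms do you give the energies?
A: The scale is gas-phase electronic energy, from the first minimum. The path passes through a saddle point 10.2 kcal/mol above the start. The path was traced from a single starting conformer.
B: Where does it finish?
A: The step ends 5.3 kcal/mol below its start. That end state faces a barrier of 15.5 kcal/mol for the way back.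
B: Does this cover the whole cycle?
A: This is one step of the cycle, from a complex taken as already formed.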